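In `c1c(NCc2cnc3c(n2)c(nc(N)n3)N)ccc(C(=O)N[CH:9]CS(O)(=O)=O)c1.COC([CH:5]=[CH2:3])=O>>O=C(c1ccc(cc1)NCc1nc2c(nc(N)nc2N)nc1)N[C@H:9](CS(O)(=O)=O)[CH2:3][CH:5]C(=O)OC`, the radical carbon C9 of the substrate bears the amide nitrogen and a methylene that carries the sulfonic acid group, while C3 of the methyl acrylate is a terminal methylene double-bonded to C5, and C5 carries the ester group. One bond forms, C9-C3, and C3-C5 becomes a single bond, which leaves C5 as the radical carbon of the product. The step is an addition of a carbon radical to an alkene that carries an acceptor group.

The forecaster reasoned that the nitrogen lone pair would make the radical at C9 nucleophilic and well matched to the electron-poor alkene, which should lower the barrier. It thought the amide carbonyl and the sulfonic acid group would temper that nucleophilicity. The forecaster argued that the acidic hydroxyl of the sulfonic acid group or the amide hydrogen could bind polar sites in the gas phase, and that some of this binding would be lost at the saddle point. The stabilised radical and that loss should both add to the barrier. The forecaster expected an early transition state with a long forming bond, since a carbon-carbon sigma bond would replace a pi bond.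

The alkene of the methyl acrylate shows C3-C5 of length 1.33 Å in the path's first minimum. The optimised transition state has C9-C3 of length 2.21 Å at the saddle point and C3-C5 measuring 1.36 Å at the saddle. The forecast of 2.28 Å for C9-C3 was 0.07 Å too long. Next come C9-C3 measuring 1.57 Å in the path's last minimum and C3-C5 measuring 1.48 Å at the product end.

How high is the step? For the energies, barriers start from the complex of the two partners, as gas-phase electronic energy. A neural network potential named OrbMol v2 provided both energies and geometries. The computation finds a barrier that comes to 9.6 kcal/mol. The blind guess of 9.0 kcal/mol for the barrier was 0.6 kcal/mol too low. The step as a whole has a reaction energy that comes to -12.0 kcal/mol between the path's two minima. A single conformer and arrangement of the partners was followed, and a lower one may exist. The potential was built to copy ωB97M-V in def2-TZVPD.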